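In `COC(OC)/[C:2](=[CH:3]/[CH:6]=[N:7]/C)[O:4][C:9](C)=O>>COC(OC)[C:2](/[CH:3]=[CH:6]\[N:7](C)[C:9](C)=O)=[O:4]`, N7-C9 has to be made and O4-C9 has to be broken: how high is the barrier of this step, and how far can one calculation of it guide me on a next step of its kind?

The step drawn here, read from left to right, is a 1,5-shift of an acyl group from oxygen to nitrogen.

Let us walk through the reactant, an open chain with no ring. N7 carries a methyl group and is double-bonded to C6. C6 bears one hydrogen and is singly bonded to C3, which also bears one hydrogen. C3 is double-bonded to C2. C2 carries O4 and a dimethoxymethyl group, which is a carbon with two methoxy groups and one hydrogen. O4 is singly bonded to C2 and to C9. C9 is the carbonyl carbon of the acetyl group, with its own doubly bonded oxygen and a methyl group. The reactant therefore has an imine at one end and an enol acetate at the other, and the chain between the two reacting ends runs O4, C2, C3, C6, N7.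

At the ends of that chain, O4-C9 breaks and N7-C9 forms. Along the chain, C2-O4 rises to a double bond, C3-C2 drops to a single bond, C6-C3 rises to a double bond, and N7-C6 drops to a single bond. C9 keeps its methyl group and its carbonyl oxygen throughout. The product is a ketone at C2 and an amide at N7, whose nitrogen now bears the methyl group, the acetyl group and C6.

Barriers from the reactant at its lowest located minimum, in electronic energy, in the gas phase, on geometries optimised at B3LYP-D3(BJ)/def2-SVP. This step's barrier reads 8.2 kcal/mol at B3LYP-D3(BJ)/def2-SVP and 10.0 kcal/mol at ωB97M-V/def2-TZVP, a move by +1.8 kcal/mol. In its class, 96 steps computed alike, the same change comes to +2.3 kcal/mol in the median and to between +1.2 kcal/mol and +3.1 kcal/mol in eight of ten: this step lies inside that span. For a next step of this class computed alike: add the class's median to the barrier at B3LYP-D3(BJ)/def2-SVP and allow for 1.1 kcal/mol: in eight of ten or more of these steps the sum lay that near the barrier at ωB97M-V/def2-TZVP. On this step itself 8.2 kcal/mol with the median added gives 10.5 kcal/mol, 0.5 kcal/mol from the 10.0 kcal/mol at ωB97M-V/def2-TZVP: within that allowance; taken as it is, the barrier at B3LYP-D3(BJ)/def2-SVP misses that at ωB97M-V/def2-TZVP by 1.8 kcal/mol; this step is one of the 96 steps counted.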